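Can you walk me through this step, `c1cc(ccc1N(C)C)/C=C/C(/[CH:3]=[CH:1]/c1[nH]ccc1)=O.[CH:8]1=[CH:2]C[CH:9]=[CH:7]1.c1c(C(F)(F)F)cc(cc1C(F)(F)F)NC(Nc1cc(C(F)(F)F)cc(C(F)(F)F)c1)=S>>[C@H:3]1([C@@H:1](c2ccc[nH]2)[C@@H:2]2[CH:8]=[CH:7][C@H:9]1C2)C(/C=C/c1ccc(cc1)N(C)C)=O.C(F)(F)(F)c1cc(cc(NC(Nc2cc(C(F)(F)F)cc(C(F)(F)F)c2)=S)c1)C(F)(F)F`, and tell me how high its barrier is?

Begin with the bonds. C1-C2 forms and C3-C9 forms, and these join the substrate to the cyclopentadiene. C3-C1 drops to a single bond, as do C2-C8 and C7-C9, while C8-C7 becomes double. Read left to right, the step is a Diels-Alder reaction of an unsaturated carbonyl compound with a thiourea beside it.

Now look at the neighbours of those atoms. C3 carries the carbonyl group, and C1 carries the pyrrole ring. C2 and C9 are both bonded to the methylene carbon of the cyclopentadiene. The diaryl thiourea stands unchanged on both sides of the arrow. That leaves three questions. Do the new bonds form evenly? How far have the double bonds changed at the saddle point? How high is the barrier? Both energies and geometries were taken from OrbMol v2, which is a neural network potential. The potential aims to copy ωB97M-V with def2-TZVPD. Geometries and energies both include a correction from a small network trained on like steps at the potential's target DFT level.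

Take the new bonds. In the calculation, C1-C2 in the transition structure, 2.02 Å, is shorter than C3-C9, 2.41 Å. Beside those lengths stand a C1-C2 distance of 1.57 Å at the product end of the path and a C3-C9 distance of 1.57 Å in the path's last minimum.

What about bonding at the transition state? Here bond orders are of Wiberg's kind, computed with GFN2-xTB. The optimised structure shows C1-C2 with a bond order of 0.41 at the saddle and C3-C9 with a bond order of 0.22. And what of the double bonds? In the substrate part, the alkene beside the carbonyl group has C3-C1 with a bond order of 1.35. In the cyclopentadiene part, the computed values are C2-C8 with a bond order of 1.40, C8-C7 with a bond order of 1.39 and C7-C9 with a bond order of 1.51.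

That brings us to the energy. As for the energies, counting starts at the minimum on the reactant side, in gas-phase electronic energy; in that minimum the molecules form one complex. How high is the step, then? It has a barrier that comes to 22.5 kcal/mol. And what is the balance of the whole step? The calculation puts it at an energy of reaction of -16.0 kcal/mol from the first minimum to the last, with the products together as one complex. A single conformer and arrangement of the partners was followed, and a lower one may exist. Not drawn is a hydrogen bond at all three points, from a hydrogen on nitrogen of the diaryl thiourea to a carbonyl oxygen. The carbonyl group on the alkene lies under the diene (endo), and the other approach is not told here.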